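The bonds to be made and broken can be read from the atom labels in `O=[S@@:8]1[CH2:6][CH:3]=[CH:2][CH2:7][O:9]1>>O=[S:8]=[O:9].[CH2:6]=[CH:3][CH:2]=[CH2:7]`. As drawn, from left to right, this step is a retro-hetero-Diels-Alder loss of sulfur dioxide from a sultine to a diene. C6-S8 and C7-O9 are the two bonds that break, and no new bond joins atoms that were apart on the left. The left side is one molecule, a six-membered ring running S8, C6, C3, C2, C7, O9 and back to S8. The right side is two molecules: sulfur dioxide, which holds S8 and O9, and the open-chain diene, which holds C6, C3, C2 and C7. C3-C2, the double bond of the ring, drops to a single bond. C6-C3 rises to a double bond. C2-C7 also rises to a double bond. O9-S8 goes from the single bond of the ring to a double bond in sulfur dioxide. C6 and C7 are plain methylene carbons, and C3 and C2 each carry one hydrogen, with no substituent at any of the four. S8 bears a second, unlabelled oxygen and is a stereocentre as drawn, and the sulfur of the product is none. The class is one in which one molecule becomes two; the geometries, the harmonic frequencies and the energies all come from one level, B3LYP-D3(BJ)/def2-SVP in the gas phase; the two reaction energies told here are taken between the separate, relaxed molecules of the two sides, as the product side's energy less the reactant side's; 298.15 K, every species an ideal gas at 1 atm. The correction of this step is -16.0 kcal/mol: its reaction energy is 14.4 kcal/mol in electronic energy and -1.6 kcal/mol in free energy. The entropy term alone comes to -13.5 kcal/mol: two molecules move and turn freely where one did, and what was vibration is now free motion; the remaining -2.5 kcal/mol of the correction comes from zero-point energy and thermal enthalpy. Across all classes, over 8,144 computed steps in which one molecule becomes two (none larger than 24 non-hydrogen atoms), around a median of -15.1 kcal/mol, four in five of the corrections lie from -17.1 kcal/mol to -13.3 kcal/mol; for a similar step of a class not counted here: take 15.1 kcal/mol off its electronic reaction energy; margin 2.0 kcal/mol. The margin is too narrow for some kinds of splitting, though, which take off about 18 kcal/mol. The 326 steps counted for this class have their median correction at -16.3 kcal/mol, and four in five of the corrections lie between -17.0 kcal/mol and -15.7 kcal/mol; the step told here stands inside that range. Knowing the class sharpens the estimate: take 16.3 kcal/mol off the electronic reaction energy of a further step to reach the one in free energy, margin 0.7 kcal/mol, that range's farthest reach from its median; both margins are on the correction between the two kinds of energy, neither on the level's own error. Here the rule by the count of molecules yields -0.7 kcal/mol and the calculation -1.6 kcal/mol: a gap of 0.9 kcal/mol, inside that rule's margin of 2.0 kcal/mol. Worked with the class's median, 14.4 kcal/mol less 16.3 kcal/mol comes to -1.9 kcal/mol, 0.3 kcal/mol from the computed -1.6 kcal/mol, inside the class's margin of 0.7 kcal/mol; of the two the class's rule lands nearer. A basis as small as def2-SVP describes oxidised sulfur poorly. B3LYP-D3(BJ)/def2-SVP puts this step's electronic reaction energy too high: on the same geometries ωB97M-V/def2-TZVP gives +8.8 kcal/mol.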